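I start with what is drawn. One partner is `[CH2:7]=[O:3]`, a carbonyl group with two hydrogens on its carbon, C7, and the oxygen O3 at the other end. The other partner is `NO[CH:4](N)[OH:8]`. Its central carbon C4 bears four things: the hydrogen H4, the hydroxyl group made of O8 and H8, an amino group, and an oxygen that carries a further amino group. The products are `CO` and `NOC(N)=O`.

Now I list what must happen. C7-H4 forms. O3-H8 forms. H4-C4 breaks. H8-O8 breaks. C4-O8 rises to a double bond. C7-O3 drops to a single bond. Two hydrogens cross from one molecule to the other. At the transition state the reacting atoms form a ring of six.

What would one expect from the structures alone? The forecaster reasoned that the nitrogen and oxygen groups on C4 weaken the bond to H4 and let it leave as a hydride. It reasoned that the new carbonyl group of the product is strongly stabilised, so that the step should release energy and the transition state should be early. The forecaster thought the hydride was the difficult part of the transfer. The proton H8 was expected to slide across once O3 had turned basic, so the break at C4 should come before the new bond at O3. Both transfers were still expected to go over one transition state, with no intermediate on the way. The forecaster judged the donor an easy hydride source and the acceptor a very reactive carbonyl, and the barrier it expected was set accordingly.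

I turn to the calculation. I fix my conventions before any number: unless something else is named, an energy here is an electronic energy at B3LYP-D3(BJ)/def2-SVP in the gas phase, and a barrier is counted from the complex of the two partners. Also, the bond orders are of Wiberg's kind, in the IAO basis.

I go to the reactant end and look at the two hydrogens, each between its old atom and its new one. There, at 2% of the stretch of the path in which the bonds change the electronic energy at B3LYP-D3(BJ)/def2-SVP in the gas phase is 13.7 kcal/mol above the complex of the two partners, with C7-H4 at 1.80 Å (bond order 0.09), O3-H8 at 1.68 Å (0.10), H4-C4 at 1.12 Å (0.83), H8-O8 at 0.98 Å (0.76).

Next I ask where the top lies. The transition state comes at 52% of the stretch of the path in which the bonds change. On the position, the blind forecast that the transition state would be early holds: judged by how far the bond changes have come, the transition state is early.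

How high is the top? The path's own maximum gives a barrier in electronic energy above the complex of the two partners at B3LYP-D3(BJ)/def2-SVP in the gas phase that comes to 23.3 kcal/mol. A single-point energy on the same geometry yields a barrier in electronic energy above the complex of the two partners at ωB97M-V/def2-TZVP//B3LYP-D3(BJ)/def2-SVP in the gas phase that comes to 29.3 kcal/mol. For the height, the blind forecast of 22.0 kcal/mol for the barrier in electronic energy above the complex of the two partners at B3LYP-D3(BJ)/def2-SVP in the gas phase was 1.3 kcal/mol too low, which counts as a hit.

Do the hydrogens move one after the other? I check the two bonds of the hydride. H4-C4 reaches half of its change at 53% of the stretch of the path in which the bonds change, and C7-H4 reaches half of its change at 54% of that stretch. Then the proton's new bond: O3-H8 reaches half of its change at 59% of that stretch. As to the sequence, the blind forecast that H4-C4 would change before O3-H8 along the path has the numbers leaning in its favour: they put H4-C4 ahead, though not by enough on every measure for a firm call.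

How many stages does the path have? The forecast that the path would run in one stage holds: the path runs in one stage.

I finish at the product end and look at the same four bonds again. Here, at 99% of the stretch of the path in which the bonds change the electronic energy at B3LYP-D3(BJ)/def2-SVP in the gas phase is 13.9 kcal/mol below the complex of the two partners, with C7-H4 at 1.09 Å (bond order 0.92), O3-H8 at 0.98 Å (0.74), H4-C4 at 1.92 Å (0.04), H8-O8 at 1.55 Å (0.13).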